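`COC(=O)[N:1]=[N+:7]=[N-:5].O=C(C(F)(F)F)[CH:6]=[CH2:4]>>COC(=O)[N:1]1[N:7]=[N:5][CH2:4][C@H:6]1C(=O)C(F)(F)F`

`COC(=O)[N:1]=[N+:7]=[N-:5].COC[CH:6]=[CH2:4]>>COC[C@@H:6]1[N:1](C(=O)OC)[N:7]=[N:5][CH2:4]1`

Read from left to right, both reactions drawn here are of one class: each is a 1,3-dipolar cycloaddition of an azide to an alkene.

The two reactions differ in one group, the one on C6: the trifluoroacetyl member carries a trifluoroacetyl group there, and the methoxymethyl member carries a methoxymethyl group. The azide is common to both members. It is a chain of three nitrogen atoms, N1, N7 and N5, with N1 bonded to the carbonyl carbon of a methyl ester group, N7 drawn with a positive formal charge and N5 with a negative one. The alkene partner in each member has the double bond C6-C4, where C4 is a methylene end and C6 bears one hydrogen and the changed group. In the trifluoroacetyl member the alkene is a vinyl ketone: the ketone carbon is bonded directly to C6 and also to a trifluoromethyl group. In the methoxymethyl member the alkene is an allyl ether: a methylene carbon is bonded to C6, and the ether oxygen, with its methyl group, stands one bond beyond it. Two bonds form in each reaction, N1-C6 and N5-C4, and no bond is drawn as breaking. N1-N7 drops to a single bond, and C6-C4 drops to a single bond. C6, the atom carrying the changed group, is thus one end of the new bond N1-C6. Each product is a five-membered ring of N1, N7, N5, C4 and C6, a triazoline with N7-N5 as its double bond, the ester group on N1 and the changed group on C6.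

Both members' barriers are counted from the separated molecules; the level and the medium stay the same throughout: B3LYP-D3(BJ)/def2-SVP, in the gas phase; gaps of 1.0 kcal/mol or less are left uncalled; the geometries come from B3LYP-D3(BJ)/def2-SVP for both kinds of energy, the harmonic frequencies from the same level; the free energies are for 298.15 K, each molecule taken as an ideal gas at 1 atm; from two separated molecules a barrier in free energy also counts the free motion that is lost when the two move as one at the saddle point, which the electronic energy leaves out.

In electronic energy, the trifluoroacetyl member has a barrier of 11.1 kcal/mol and the methoxymethyl member one of 10.6 kcal/mol; at 0.5 kcal/mol apart the two are too close to call.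

The trifluoroacetyl member's barrier stands at 25.7 kcal/mol and the methoxymethyl member's at 24.6 kcal/mol in free energy: the methoxymethyl member has the lower barrier, by 1.1 kcal/mol.

With the change of the kind of energy the trifluoroacetyl member's barrier moves by +14.6 kcal/mol and the methoxymethyl member's by +14.0 kcal/mol; the gap between the two, counted as the methoxymethyl member's barrier less the trifluoroacetyl member's, changes from -0.5 kcal/mol to -1.1 kcal/mol, by 0.6 kcal/mol.

For the 490 pairs counted in this class, which 505 reactions make up, the sizes of the moves have these medians: 13.8 kcal/mol for a barrier, 0.5 kcal/mol for a gap; for eight of ten gaps the move is 1.0 kcal/mol or less; 278 of the pairs have a gap that is called in electronic energy: in free energy the order is kept in 222 of these, turned round in none and too close to call in 56; this pair is one of those counted.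

When a further pair of the class is taken up, the gap in electronic energy carries over to free energy as it is, within 1.0 kcal/mol in eight cases of ten; against a gap's 0.5 kcal/mol, a barrier's own median move is 13.8 kcal/mol: twice as much or more; none of these numbers says how accurate the harmonic treatment is.

Worked on this pair: a move of 0.6 kcal/mol, within the allowance of 1.0 kcal/mol; in electronic energy the two are too close to call; in free energy the methoxymethyl member has the lower barrier.

How often such an estimate holds was counted on some computed cases of the class; for further cases it may hold less often.

Outside that comparison, on the same geometries, the more reliable ωB97M-V/def2-TZVP gives electronic barriers of 19.4 kcal/mol for the trifluoroacetyl member and 18.1 kcal/mol for the methoxymethyl member.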